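`C=[CH:7][N:2](N)[CH2:6][N:4](N)N`

The bonds at stake: N4-C7 has to be made, and N2-C7 and C6-N4 have to be broken, in `C=[CH:7][N:2](N)[CH2:6][N:4](N)N>>N[N:2]=[CH2:6].C=[CH:7][N:4](N)N`. This step is classed by the bonds that change in it: a carbon-nitrogen bond forms, two carbon-nitrogen bonds break and a carbon-nitrogen single bond becomes a double bond; the other members are steps that start from one molecule, taken from a public data set and computed anew, that share this pattern. Membership goes by the changing bonds and by which of them share an atom, not by what else the molecule bears; the largest member has 10 non-hydrogen atoms. The reactant is an open chain with no ring, and no charge is drawn on it. Its methylene carbon C6 bridges the two nitrogens N2 and N4 and holds two hydrogens. N2 bears one amino group and a vinyl group, bonded through the inner carbon C7. N4 bears two amino groups. C7 holds one hydrogen, and the one double bond of the reactant joins C7 to the terminal carbon of the vinyl group. At the saddle point the reacting atoms N2, C6, N4 and C7 form a ring of four atoms. One molecule gives two. C6-N2 rises to a double bond, which makes `[CH2:6]=[N:2]N`, with C6 as a methylene end and N2 bearing the amino group. The new N4-C7 bond makes `C=[CH:7][N:4](N)N`, where N4 bears the vinyl group and two amino groups. Counted from the minimum at the reactant end of the path: electronic energies, gas phase, geometries from B3LYP-D3(BJ)/def2-SVP throughout. 72.2 kcal/mol at B3LYP/def2-SVP, 70.7 kcal/mol at B3LYP-D3(BJ)/def2-SVP: this step's barrier moves by -1.5 kcal/mol between the two. Over 162 steps of the class, computed alike, that change has a median of -0.7 kcal/mol; its middle eight tenths run from -1.6 kcal/mol to +0.2 kcal/mol: this step lies inside that span. Here the allowance outweighs the class's median move, -0.7 kcal/mol; what carries over to a next step computed alike is the barrier at B3LYP/def2-SVP plus the class's median, with an allowance of 0.9 kcal/mol, as an estimate of the barrier at B3LYP-D3(BJ)/def2-SVP: the sum lay that near in eight of ten or more of the steps counted. Taken as it is, this step's barrier at B3LYP/def2-SVP misses the one at B3LYP-D3(BJ)/def2-SVP by 1.5 kcal/mol; once the median is added the distance is 0.8 kcal/mol (the sum: 71.5 kcal/mol): within the allowance. This step is one of the 162 steps counted.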